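Which bonds have to change? In `CC[C:5]1=[CH:1][CH2:2][S:7](=O)(=O)[C@H:6]1c1ccccc1>>CC/[C:5]([CH:1]=[CH2:2])=[CH:6]\c1ccccc1.O=[S:7]=O` I have to break C2-S7 and C6-S7. Both of them end at S7. No bond forms between atoms that were unbonded in the reactant.

Now I read the ring. It has five members: C5, C1, C2, S7 and C6. S7 carries two oxygens. C6 carries a phenyl group and C5 carries an ethyl group. C1 and C5 share the double bond of the ring, and C2 is a methylene. Once S7 leaves with both its oxygens, the ring is open and the chain C2, C1, C5, C6 remains. C2-C1 rises to a double bond. C5-C6 rises to a double bond. C1-C5 drops to a single bond. That gives me the diene `C=C/C(=C/c1ccccc1)CC` and sulfur dioxide `O=S=O`.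

As drawn, from left to right, this step is a cheletropic loss of sulfur dioxide from a 3-sulfolene to a diene.

Now the energies. I have one saddle point for this step and the minima on both sides, all optimised at B3LYP-D3(BJ)/def2-SVP. Every other level here is a single point on those geometries. I keep those structures fixed and change the level alone. What does each other level do to the barrier? How high is the barrier at each level? What is the reaction energy at each? Barriers are counted from the reactant at its lowest located minimum; unless something else is named they are given in electronic energy, in the gas phase, at B3LYP-D3(BJ)/def2-SVP.

I take the shifts at the start and go level by level. Going from B3LYP-D3(BJ)/def2-SVP to M06-2X/def2-TZVP//B3LYP-D3(BJ)/def2-SVP, in electronic energy in the gas phase, raises the barrier, counted from the reactant at its lowest located minimum, by 11.1 kcal/mol. Next, going from B3LYP-D3(BJ)/def2-SVP to ωB97M-V/def2-TZVP//B3LYP-D3(BJ)/def2-SVP, in electronic energy in the gas phase, raises the barrier, counted from the reactant at its lowest located minimum, by 13.5 kcal/mol. And for the third level, going from B3LYP-D3(BJ)/def2-SVP to ωB97X-D/def2-SVP//B3LYP-D3(BJ)/def2-SVP, in electronic energy in the gas phase, raises the barrier, counted from the reactant at its lowest located minimum, by 8.5 kcal/mol.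

I have the shifts, so I turn to the barriers themselves, beginning at the level of the geometries. The step faces a 19.3 kcal/mol barrier in electronic energy above the reactant at its lowest located minimum at B3LYP-D3(BJ)/def2-SVP in the gas phase. In the same order as the shifts, I write down a 30.5 kcal/mol barrier in electronic energy above the reactant at its lowest located minimum at M06-2X/def2-TZVP//B3LYP-D3(BJ)/def2-SVP in the gas phase. Then I write down a 32.8 kcal/mol barrier in electronic energy above the reactant at its lowest located minimum at ωB97M-V/def2-TZVP//B3LYP-D3(BJ)/def2-SVP in the gas phase. I close this list with a 27.9 kcal/mol barrier in electronic energy above the reactant at its lowest located minimum at ωB97X-D/def2-SVP//B3LYP-D3(BJ)/def2-SVP in the gas phase.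

Now the other end of the path, the diene and sulfur dioxide apart from each other, set against the reactant. What does each level give there? I begin with a reaction energy of 9.7 kcal/mol in electronic energy between the separate, relaxed molecules of the two sides at B3LYP-D3(BJ)/def2-SVP in the gas phase. Next I note a reaction energy of 17.1 kcal/mol in electronic energy between the separate, relaxed molecules of the two sides at M06-2X/def2-TZVP//B3LYP-D3(BJ)/def2-SVP in the gas phase. Then comes a reaction energy of 18.8 kcal/mol in electronic energy between the separate, relaxed molecules of the two sides at ωB97M-V/def2-TZVP//B3LYP-D3(BJ)/def2-SVP in the gas phase. The list ends with a reaction energy of 14.3 kcal/mol in electronic energy between the separate, relaxed molecules of the two sides at ωB97X-D/def2-SVP//B3LYP-D3(BJ)/def2-SVP in the gas phase.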